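Which groups sit on the reacting atoms? The reaction as drawn is `N#Cc1ccc([N:7]=[N+:1]=[N-:9])cc1.C/[CH:3]=[CH:6]/C=O>>C[C@@H:3]1[N:7](c2ccc(C#N)cc2)[N:1]=[N:9][C@H:6]1C=O`.

As drawn, from left to right, this step is a 1,3-dipolar cycloaddition of an azide to an alkene.

What does the azide bring? In `N#Cc1ccc([N:7]=[N+:1]=[N-:9])cc1` a chain of three nitrogens stands on a benzene ring. N7 carries that ring, N1 is the middle atom with a formal positive charge, and N9 is the terminal atom with a formal negative charge. A cyano group stands para to N7 on the ring.

What does the alkene bring? In `C/[CH:3]=[CH:6]/C=O` the double bond joins C3 and C6. C3 carries a methyl group and one hydrogen. C6 carries an aldehyde group and one hydrogen, with the carbonyl carbon bonded directly to C6. The double bond is drawn trans, with the methyl group and the aldehyde group on opposite sides of it.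

Which bonds change between these atoms? Two bonds form, N7-C3 and N9-C6. C3-C6 drops to a single bond, and N7-N1 drops to a single bond.

What stands at the end? The product `C[C@H:3]1[C@H:6](C=O)[N:9]=[N:1][N:7]1c1ccc(C#N)cc1` holds a five-membered ring, running C3, N7, N1, N9, C6 and back to C3. N7 has three single bonds, to the benzene ring, to N1 and to C3, and the formal charges of the azide are gone. C3 and C6 are stereocentres, each with its configuration drawn.

The zero of every barrier is the separated molecules; the level is B3LYP-D3(BJ)/def2-SVP throughout, and the kind of energy is electronic; a solvent model enters by single points alone, on the geometries optimised in the gas phase.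

The barrier of this step is 12.0 kcal/mol in the gas phase, 12.7 kcal/mol in a conductor-like polarizable continuum model of toluene: a change of +0.7 kcal/mol.

Among the steps counted for the class, 759 in all, the median shift of the barrier is +0.9 kcal/mol; eight of ten lie between +0.4 kcal/mol and +1.6 kcal/mol; this step is one of the counted; it lies within that span.

For a further step that belongs to this class, the barrier in the conductor-like model of toluene is estimated as the one in the gas phase plus 0.9 kcal/mol; the margin that goes with the estimate is 0.7 kcal/mol (so far does the span reach from its median); the margin speaks of the shift alone and leaves open whether the continuum model is right; with 0.7 kcal/mol of margin on 0.9 kcal/mol, eight cases of ten share the sign of the shift, while its size runs from +0.4 kcal/mol to +1.6 kcal/mol.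

On the present step 12.0 kcal/mol plus 0.9 kcal/mol comes out at 12.9 kcal/mol; the calculation in the conductor-like model of toluene gives 12.7 kcal/mol, and that leaves 0.2 kcal/mol, inside the margin; the barrier in the gas phase, left as it is, lies 0.7 kcal/mol from the value computed in the conductor-like model of toluene.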